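Notes to self, so I can come back to this one. The forecaster could see the two structures, which bonds change, the level, the medium and what was being asked. It could see no number from the calculation.

The step as drawn: `COC(=O)[c:3]1o[cH:1][cH:5][cH:2]1.N#Cc1cccc([CH:4]=[O:9])c1>>COC(=O)[C@:3]12O[C@H:1]([CH:5]=[CH:2]1)[C@@H:4](c1cccc(C#N)c1)[O:9]2`. As drawn, from left to right, this step is a hetero-Diels-Alder reaction of a diene with a heterodienophile. Partner A is `COC(=O)[c:3]1[cH:2][cH:5][cH:1]o1`, which bears C1, C2, C3 and C5, and partner B is `N#Cc1cccc([CH:4]=[O:9])c1`, which bears C4 and O9.

Reading the drawing first. Partner A is a five-membered ring with one oxygen in it. C1 and C3 are the two ring carbons joined to that oxygen; C1 carries a hydrogen and C3 carries the ester group. C5 and C2 sit between them, with C5 joined to C1 and C2 joined to C3. In partner B, C4 is the aldehyde carbon and O9 is its oxygen, and C4 hangs on a benzene ring that also bears the cyano group. Two bonds form, C1-C4 and C3-O9. In the product C1 and C3 are linked three ways: through the old ring oxygen, through C5 and C2, and through C4 and O9. C5-C2 rises to a double bond, C1-C5 and C2-C3 each drop to a single bond, and C4-O9 drops to a single bond. At the transition state, on this exo path, the reacting atoms form a ring of six atoms.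

Now the reasoning from the structures alone. The forecaster reasoned that the ring of partner A would be a reluctant diene. It thought the ester group on C3 would drain that ring further of electrons. It expected the aldehyde to be a poor match as well, and it judged that the cyano-bearing ring would fall short of making up for that. The forecaster reasoned that this mismatch should set the height of the barrier. The forecaster argued that C1-C4 should be the more advanced bond, since it would join the electrophilic aldehyde carbon to the more nucleophilic ring position. C3-O9 should stay clearly longer, since C3 would be an electron-poor carbon becoming quaternary. The forecaster concluded that the cost to the ring and a weak driving force would make the transition state late.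

Now the calculation. The path runs in one stage, and the saddle point has a single imaginary frequency of 516i cm-1. Unless the sentence names something else, read every energy as electronic energy at M06-2X/def2-TZVP on geometries from B3LYP-D3(BJ)/def2-SVP in the gas phase and every barrier as measured from the separated molecules. The balance of the step is a 9.4 kcal/mol reaction energy between the separate, relaxed molecules of the two sides, in electronic energy at M06-2X/def2-TZVP//B3LYP-D3(BJ)/def2-SVP in the gas phase. The climb to the transition state comes out as a barrier of 27.9 kcal/mol above the separated molecules, in electronic energy at M06-2X/def2-TZVP//B3LYP-D3(BJ)/def2-SVP in the gas phase. The blind forecast of 27.0 kcal/mol for the barrier in electronic energy above the separated molecules at M06-2X/def2-TZVP//B3LYP-D3(BJ)/def2-SVP in the gas phase was 0.9 kcal/mol too low, which counts as a hit.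

Next the geometry of the saddle point, one contact at a time. The carbon-carbon contact stands at a C1-C4 distance of 1.84 Å at the transition state. The forecast of 2.02 Å for C1-C4 was 0.18 Å too long. Its end point on the path is a C1-C4 distance of 1.58 Å at the product end of the path. The contact on the oxygen side comes to a C3-O9 distance of 1.94 Å at the transition state. The forecast of 2.45 Å for C3-O9 was 0.51 Å too long. The end point for this one is a C3-O9 distance of 1.45 Å at the product end of the path.

Then the electrons. The charges are IAO charges and the bond orders are of Wiberg's kind, in the IAO basis, at B3LYP-D3(BJ)/def2-SVP. Between the two molecules, partner A has given up 0.31 e of charge at the transition state, and partner B has taken up 0.31 e of charge at the transition state. The bonds of the old ring show a C5-C2 bond order of 1.67 at the transition state, a C1-C5 bond order of 1.16 and a C2-C3 bond order of 1.18. The carbonyl stands at a C4-O9 bond order of 1.28.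

How far have the forming bonds come? The saddle point has a C1-C4 bond order of 0.62 and a C3-O9 bond order of 0.41. In terms of progress, C1-C4 has covered 67% of the way to its product bond order, and C3-O9 has covered 46% of the way to its product bond order. The two forming bonds have made 57% of their change in bond order on average. The blind forecast that the transition state would be late does not hold: this is a central transition state.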